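`CC[B:4](CC)[C@@H:6]1[CH:1]=[CH:5][CH:8]=[C:2]1OC`

A: The diethylboryl group sits on C6, a ring carbon that also carries one hydrogen. C6 has two ring neighbours: C1, which bears only a hydrogen, and C2, which bears the methoxy group. The drawn ring has five carbons.

B: And the step as drawn?

A: It runs as `CC[B:4](CC)[C@@H:6]1[CH:1]=[CH:5][CH:8]=[C:2]1OC>>CC[B:4](CC)[C@H:1]1[CH:6]=[C:2](OC)[CH:8]=[CH:5]1`.

B: Which bonds change?

A: B4-C1 forms and B4-C6 breaks. C6-C2 rises to a double bond, C5-C8 rises to a double bond, C1-C5 drops to a single bond, and C8-C2 drops to a single bond.

As drawn, from left to right, this step is a [1,5]-sigmatropic shift of a boryl group around a cyclopentadiene ring.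

B: What would one expect from the structures alone?

A: The forecaster reasoned that the empty orbital on boron would overlap with the ring's pi system on the way across. The forecaster pictured a delocalised three-centre bond at the saddle point.

B: And the methoxy group?

A: The forecaster reasoned that the ring would carry partial positive character at the saddle point, with C2 sharing it. It argued that the oxygen lone pair should stabilise that point and pull the barrier down.

B: And the balance of the whole step?

A: The forecaster reasoned that the methoxy group would sit on a diene carbon on both sides, so its conjugation would be kept. It expected the remaining differences to nearly cancel, with the product the more stable side.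

B: How high is the climb, then?

A: Here the level is ωB97M-V/def2-TZVP//B3LYP-D3(BJ)/def2-SVP in the gas phase, energies are told in electronic energy and a barrier is measured from the reactant at its lowest located minimum, save where something else is named. The calculation finds a barrier of 2.6 kcal/mol above the reactant at its lowest located minimum, in electronic energy at ωB97M-V/def2-TZVP//B3LYP-D3(BJ)/def2-SVP in the gas phase. The blind forecast of 6.0 kcal/mol for the barrier in electronic energy above the reactant at its lowest located minimum at ωB97M-V/def2-TZVP//B3LYP-D3(BJ)/def2-SVP in the gas phase came out 3.4 kcal/mol too high.

B: From where else can the count start?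

A: The path has a reactant end of its own, and the minimum there makes a second zero. That count comes to a barrier of 0.3 kcal/mol above the minimum at the reactant end of the path, in electronic energy at ωB97M-V/def2-TZVP//B3LYP-D3(BJ)/def2-SVP in the gas phase.

B: And other levels on the same structures?

A: Level after level on the same structures (the saddle point and the minima on both sides, from B3LYP-D3(BJ)/def2-SVP), the barrier in electronic energy above the reactant at its lowest located minimum in the gas phase reads 2.9 kcal/mol at B3LYP-D3(BJ)/def2-SVP, 2.5 kcal/mol at B3LYP-D3(BJ)/6-31G(d), 1.3 kcal/mol at M06-2X/6-31G(d), 0.6 kcal/mol at PBE0-D3(BJ)/def2-TZVP and 2.6 kcal/mol at ωB97M-V/def2-TZVP.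

B: Set against the geometry's own level?

A: With B3LYP-D3(BJ)/def2-SVP as the reference, B3LYP-D3(BJ)/6-31G(d)//B3LYP-D3(BJ)/def2-SVP moves the barrier, counted from the reactant at its lowest located minimum, by no more than 0.4 kcal/mol, in electronic energy in the gas phase: the two values count as about the same. Next in the row, with B3LYP-D3(BJ)/def2-SVP as the reference, M06-2X/6-31G(d)//B3LYP-D3(BJ)/def2-SVP gives a barrier, counted from the reactant at its lowest located minimum, that is 1.6 kcal/mol lower, in electronic energy in the gas phase. Third, with B3LYP-D3(BJ)/def2-SVP as the reference, PBE0-D3(BJ)/def2-TZVP//B3LYP-D3(BJ)/def2-SVP gives a barrier, counted from the reactant at its lowest located minimum, that is 2.3 kcal/mol lower, in electronic energy in the gas phase.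

B: What does a solvent model do to the barrier?

A: Two models and two solvents were tried. At B3LYP-D3(BJ)/def2-SVP, in electronic energy, a conductor-like polarizable continuum model of acetonitrile in place of the gas phase moves the barrier, counted from the reactant at its lowest located minimum, by 0.2 kcal/mol: the two values count as about the same, and at B3LYP-D3(BJ)/def2-SVP, in electronic energy, the SMD (solvation model based on density) continuum model of acetonitrile in place of the gas phase moves the barrier, counted from the reactant at its lowest located minimum, by 0.1 kcal/mol: the two values count as about the same. For the second solvent, at B3LYP-D3(BJ)/def2-SVP, in electronic energy, a conductor-like polarizable continuum model of toluene in place of the gas phase moves the barrier, counted from the reactant at its lowest located minimum, by 0.1 kcal/mol: the two values count as about the same, and at B3LYP-D3(BJ)/def2-SVP, in electronic energy, the SMD (solvation model based on density) continuum model of toluene in place of the gas phase moves the barrier, counted from the reactant at its lowest located minimum, by 0.0 kcal/mol: the two values count as about the same.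

B: Where does the step lead?

A: The step shows a -1.5 kcal/mol reaction energy between the minima at the two ends of the path, in electronic energy at ωB97M-V/def2-TZVP//B3LYP-D3(BJ)/def2-SVP in the gas phase. The same pair of minima gives a -0.6 kcal/mol reaction energy between the minima at the two ends of the path, in electronic energy at B3LYP-D3(BJ)/def2-SVP in the gas phase. The calculation adds a 0.6 kcal/mol reaction energy between the reactant and the product, each at its lowest located minimum, in electronic energy at ωB97M-V/def2-TZVP//B3LYP-D3(BJ)/def2-SVP in the gas phase. The blind forecast of -1.0 kcal/mol for the reaction energy in electronic energy between the reactant and the product, each at its lowest located minimum at ωB97M-V/def2-TZVP//B3LYP-D3(BJ)/def2-SVP in the gas phase came out 1.6 kcal/mol too low, which counts as a hit.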